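`Fc1ccccc1[C@:2]12O[C@H:9]([CH:8]=[CH:7]1)[C:1](C(F)(F)F)=[C:5]2C(F)(F)F>>Fc1ccccc1-[c:2]1o[cH:9][c:1](C(F)(F)F)[c:5]1C(F)(F)F.[CH:7]#[CH:8]`

`FC(F)[C@@:2]12O[C@@H:9]([CH:8]=[CH:7]1)[C:1](C(F)(F)F)=[C:5]2C(F)(F)F>>FC(F)[c:2]1o[cH:9][c:1](C(F)(F)F)[c:5]1C(F)(F)F.[CH:7]#[CH:8]`

Each of the two reactions drawn here, read from left to right, is a retro-Diels-Alder loss of an alkyne from a 7-oxanorbornadiene to a furan.

The single change between the two structures is the group on C2: the 2-fluorophenyl member carries a 2-fluorophenyl group there, and the difluoromethyl member carries a difluoromethyl group. The rest of the drawing is common to both. Each reactant is a bicyclic ether in which an oxygen atom bridges the two bridgehead carbons, C2 and C9. Two further bridges link these carbons. One consists of C7 and C8, joined by a double bond, with C7 bound to C2 and C8 bound to C9. The other consists of C5 and C1, also joined by a double bond, with C5 bound to C2 and C1 bound to C9; each of these two atoms bears a trifluoromethyl group. C9 bears a hydrogen atom.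

In both reactions, C2-C7 and C9-C8 break, and no new bond forms between separate atoms. C8-C7 becomes a triple bond, which gives ethyne as one product. In the remaining ring, C2-C5 rises to a double bond, C1-C9 rises to a double bond, and C5-C1 drops to a single bond. The varied group therefore sits directly on an atom that loses a bond, and it stays on C2 in the product. The second product of each reaction is a furan whose oxygen lies between C2 and C9, with trifluoromethyl groups on C1 and C5.

The numbers compared are electronic energies in the gas phase; no structure is optimised anew for either level: the geometries are those of B3LYP-D3(BJ)/def2-SVP; at 1.0 kcal/mol or less a gap counts as too close to call; for either member a barrier is the height above the reactant at its lowest located minimum.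

The 2-fluorophenyl member's barrier stands at 37.4 kcal/mol and the difluoromethyl member's at 38.5 kcal/mol at M06-2X/def2-TZVP; between the two lies a gap of 1.1 kcal/mol, the 2-fluorophenyl member being the lower.

The 2-fluorophenyl member comes to a barrier of 41.8 kcal/mol at ωB97M-V/def2-TZVP, the difluoromethyl member to one of 42.2 kcal/mol; the gap, 0.4 kcal/mol, is too close to call.

With the change of level the 2-fluorophenyl member's barrier moves by +4.4 kcal/mol and the difluoromethyl member's by +3.7 kcal/mol; taken as the difluoromethyl member's barrier less the 2-fluorophenyl member's, the gap is +1.1 kcal/mol at M06-2X/def2-TZVP and +0.4 kcal/mol at ωB97M-V/def2-TZVP, a move of 0.7 kcal/mol.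

Across 202 counted pairs of 157 reactions in this class, by size, the median move is 3.9 kcal/mol for a barrier and 0.2 kcal/mol for a gap, and eight gaps of ten move by 0.4 kcal/mol or less; counted over the 83 pairs whose gap is called at M06-2X/def2-TZVP: the same order at ωB97M-V/def2-TZVP in 77, the other order in none, too close to call in 6; this pair is among those counted.

When a further pair of the class is taken up, the gap at ωB97M-V/def2-TZVP is estimated as the gap at M06-2X/def2-TZVP, plus or minus 0.4 kcal/mol in eight cases of ten; a single barrier is another matter: its median move, 3.9 kcal/mol, is at least twice the gap's, 0.2 kcal/mol; these numbers are on the change of level alone, not on how true either level is.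

With 0.7 kcal/mol, the move of this pair's gap lies beyond the 0.4 kcal/mol that eight of ten keep; the order of the two is called at M06-2X/def2-TZVP and too close to call at ωB97M-V/def2-TZVP.

How often such an estimate holds was counted on some computed cases of the class; for further cases it may hold less often.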